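The question is how the step `CC[C:7](C)=[N+:6]=[N-:4].C/[CH:9]=[CH:5]\CC#N>>CC[C@:7]1(C)[N:6]=[N:4][C@H:9](C)[C@@H:5]1CC#N` runs from the reactant end to the product end, how high its barrier is, where its transition state lies, and in what order its two new bonds change.

The bonds to be made are C7-C5 and N4-C9. No bond is broken outright. C5-C9 drops to a single bond. C7-N6 drops to a single bond as well. N6-N4 is drawn as a double bond on both sides of the arrow. The step drawn here, read from left to right, is a 1,3-dipolar cycloaddition of a diazo compound to an alkene.

Read the partners atom by atom. C7 is the carbon end of the diazo unit and carries a methyl and an ethyl group. N6 is the central nitrogen, with the formal positive charge, and N4 is the terminal nitrogen, with the formal negative charge. In the alkene, C9 carries a methyl group and one hydrogen, and C5 carries one hydrogen and a methylene group that ends in the cyano group. In the drawn product C7 is joined to C5 and N4 is joined to C9. These two links close a five-membered ring that runs through C7, N6, N4, C9 and C5, and the formal charges are gone.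

Unless something else is named, an energy here is an electronic energy at B3LYP-D3(BJ)/def2-SVP in the gas phase and a barrier is counted from the complex of the two partners. Charges are IAO charges and bond orders are Wiberg bond orders in the IAO basis.

The atoms to watch are C7 and C5 on one side and N4 and C9 on the other. At 1% of the stretch of the path in which the bonds change, the electronic energy at B3LYP-D3(BJ)/def2-SVP in the gas phase is 6.2 kcal/mol above the complex of the two partners, with C7-C5 at 2.74 Å (bond order 0.05), N4-C9 at 2.63 Å (0.06).

Do C7-C5 and N4-C9 change together or one after the other? Along the path C7-C5 and N4-C9 change together. C7-C5 and N4-C9 are about equally far along at the transition state. Along the path the bonds change in one stage.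

How high is the barrier? In the calculation the step faces a barrier that comes to 15.6 kcal/mol above the complex of the two partners, in electronic energy at B3LYP-D3(BJ)/def2-SVP in the gas phase. Alongside it stands a barrier that comes to 17.1 kcal/mol above the complex of the two partners, in electronic energy at ωB97M-V/def2-TZVP//B3LYP-D3(BJ)/def2-SVP in the gas phase.

Where does the transition state lie? The transition state is reached at 41% of the stretch of the path in which the bonds change. How far have the bond changes come there? Judged by how far the bond changes have come at the transition state, 34% on average (under 40% early, over 60% late), the transition state is early; the per cent of the stretch says where it lies on the way, which is another measure. Turning back to C7-C5 and N4-C9, at 41% of the stretch of the path in which the bonds change, the electronic energy at B3LYP-D3(BJ)/def2-SVP in the gas phase is 15.6 kcal/mol above the complex of the two partners, with C7-C5 at 2.30 Å (bond order 0.34), N4-C9 at 2.22 Å (0.32).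

At 41% of that stretch the path is not yet at its end: the energy there lies 43.4 kcal/mol above the minimum at the product end of the path. The whole step has a reaction energy that comes to -27.8 kcal/mol between the minima at the two ends of the path, in electronic energy at B3LYP-D3(BJ)/def2-SVP in the gas phase. On the same geometries the more reliable ωB97M-V/def2-TZVP gives this step a reaction energy of -36.7 kcal/mol.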